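The difluoromethyl member is `C[N:6]([C:2](C(F)F)=[O:8])[SiH:5](C)C>>C/[N:6]=[C:2](\C(F)F)[O:8][SiH:5](C)C`, and the methoxymethyl member is `COC[C:2](=[O:8])[N:6](C)[SiH:5](C)C>>COC/[C:2]([O:8][SiH:5](C)C)=[N:6]\C`. Read from left to right, both reactions drawn here are of one class: each is a 1,3-shift of a silyl group from nitrogen to oxygen.

One group separates the two starting materials: the difluoromethyl member has a difluoromethyl group on C2, and the methoxymethyl member has a methoxymethyl group on that same carbon. Everything else in the two drawings is the same. Each starting material is an amide, with C2 as its carbonyl carbon, O8 as its carbonyl oxygen and N6 as its nitrogen. N6 carries a methyl group and a dimethylsilyl group. The silicon of that group, Si5, has two methyl groups and one hydrogen, and those three bonds stay untouched in both reactions. In both reactions Si5-O8 forms and Si5-N6 breaks. N6-C2 rises to a double bond, and C2-O8 drops to a single bond. The changed group is attached directly to C2, the atom between N6 and O8. That makes it a neighbour of both of those atoms, and its own bond to C2 stays intact. Each product is a silyl imidate, with the methyl group on N6 and the dimethylsilyl group on O8.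

Gaps of 1.0 kcal/mol or less are left uncalled; both kinds of energy rest on the geometries computed at B3LYP-D3(BJ)/def2-SVP, and the harmonic frequencies are computed there too; the barriers are told at B3LYP-D3(BJ)/def2-SVP, in the gas phase, all of them; either member's barrier starts from the reactant at its lowest located minimum; zero-point-corrected means that the zero-point energy of the harmonic vibrations is added to the electronic energy. For the difluoromethyl member the barrier in electronic energy is 18.4 kcal/mol, for the methoxymethyl member it is 17.2 kcal/mol; between the two lies a gap of 1.2 kcal/mol, the methoxymethyl member being the lower. The barriers in the zero-point-corrected energy are 17.7 kcal/mol for the difluoromethyl member and 16.6 kcal/mol for the methoxymethyl member, a gap of 1.1 kcal/mol with the methoxymethyl member as the lower. The change from electronic energy to the zero-point-corrected energy moves the difluoromethyl member's barrier by -0.7 kcal/mol and the methoxymethyl member's by -0.6 kcal/mol; with its sign, as the methoxymethyl member's barrier less the difluoromethyl member's, the gap reads -1.2 kcal/mol and then -1.1 kcal/mol: a move of 0.1 kcal/mol. Across 244 counted pairs of 171 reactions in this class, the sizes of the moves have these medians: 0.5 kcal/mol for a barrier, 0.2 kcal/mol for a gap; for eight of ten gaps the move is 0.3 kcal/mol or less; counted over the 162 pairs whose gap is called in electronic energy: the same order in the zero-point-corrected energy in 151, the other order in none, too close to call in 11; this pair is one of those counted. If a further pair of this class is in question, the estimate of the gap in the zero-point-corrected energy is the gap in electronic energy, to within 0.3 kcal/mol in eight cases of ten; against a gap's 0.2 kcal/mol, a barrier's own median move is 0.5 kcal/mol: twice as much or more; these numbers are on the change of the kind of energy alone, not on how true the harmonic treatment is. The gap of this pair moves by 0.1 kcal/mol, which lies within the 0.3 kcal/mol of eight in ten; the methoxymethyl member has the lower barrier in electronic energy and in the zero-point-corrected energy alike: the order holds.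

How often such an estimate holds was counted on some computed cases of the class; for further cases it may hold less often.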